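Which bonds have to be made and broken in `Cl[C:1]#[N+:7][O-:4].N#CCOC(=O)[CH:3]=[CH2:2]>>N#CCOC(=O)[C@H:3]1[O:4][N:7]=[C:1](Cl)[CH2:2]1`, and what does the calculation give for the barrier of this step?

As drawn, from left to right, this step is a 1,3-dipolar cycloaddition of a nitrile oxide to an alkene. Two bonds have to be made, C1-C2 and O4-C3. Nothing has to be broken outright: C1-N7 drops to a double bond and C2-C3 drops to a single bond. O4-N7 is drawn as a single bond on both sides of the arrow.

Now the two partners. The nitrile oxide `Cl[C:1]#[N+:7][O-:4]` is a chain of C1, N7 and O4: C1 carries a chlorine and a triple bond to N7, N7 carries the formal positive charge, and O4, at the other end, carries the formal negative charge. The alkene `N#CCOC(=O)[CH:3]=[CH2:2]` has a methylene end, C2, with two hydrogens, and C3, with one hydrogen and the ester group. The single-bonded oxygen of that ester carries a methylene group, and that methylene carries a cyano group. The ester and cyano groups are drawn unchanged on the right of the arrow. C1 pairs with the methylene end, and O4 pairs with the carbon that bears the ester group.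

The product `N#CCOC(=O)[C@H:3]1[O:4][N:7]=[C:1](Cl)[CH2:2]1` has a new five-membered ring, closed by the two new bonds. In it C1 bears the chlorine and a double bond to N7, C2 is a ring methylene, C3 bears its hydrogen and the ester group with one configuration drawn, and O4 and N7 carry no formal charge.

Geometries from B3LYP-D3(BJ)/def2-SVP; on them electronic energies in the gas phase, barriers from the complex of the two partners. The two molecules first bind to a complex that lies 4.9 kcal/mol below them at M06-2X/def2-TZVP; from the separated molecules the saddle point stands at 8.5 kcal/mol: the barriers here count from the complex, where the climb starts. At M06-2X/def2-TZVP this step's barrier is 13.4 kcal/mol, at ωB97M-V/def2-TZVP 11.4 kcal/mol: a move by -2.0 kcal/mol. Of its class 1,474 steps are computed alike: for them that move has a median of -2.7 kcal/mol, and eight of ten lie between -3.3 kcal/mol and -1.8 kcal/mol: this step lies inside that span. A next step of this class computed alike: its barrier at M06-2X/def2-TZVP plus the class's median, give or take 0.9 kcal/mol, is what to expect at ωB97M-V/def2-TZVP: it held in eight of ten or more of these steps. For this step too the sum came within the allowance: 10.7 kcal/mol, 0.7 kcal/mol from its barrier at ωB97M-V/def2-TZVP; with nothing added the two barriers lie 2.0 kcal/mol apart; this step is itself among the 1,474 steps counted.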